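Let us put both molecules on the board and read them as drawn. The first is `CC[CH:8]=[N+:4]=[N-:2]`: a chain of C8, N4 and N2, with an ethyl group and one hydrogen on C8, a formal positive charge on N4 and a formal negative charge on the terminal N2. The second is `NC(=O)[CH:5]=[CH2:7]`: a carbon-carbon double bond between C5 and C7, where C5 carries the primary amide group and C7 is an unsubstituted methylene end. The product is `CC[C@@H:8]1[N:4]=[N:2][CH2:7][C@H:5]1C(N)=O`, a ring of five atoms in which C8 sits next to C5, and N2 next to C7.

So we can name the changes from the drawings alone. C8-C5 forms, and N2-C7 forms. C5-C7 drops to a single bond, and C8-N4 drops to a single bond as well. The ethyl-bearing carbon ends up beside the amide-bearing carbon, and the terminal nitrogen ends up on the methylene carbon. At the saddle point the reacting atoms form a ring of five atoms, and the amide carbonyl group is s-trans to the reacting C5-C7 double bond.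

What do we want to know? Where on the path does the transition state lie? How far have the two new bonds come there, one compared with the other? How high is the climb? And does the path hold one stage or several?

We need two conventions to go on. For bonding, the charges are IAO charges and the bond orders are of Wiberg's kind, in the IAO basis. For energies, energies are given in electronic energy at B3LYP-D3(BJ)/def2-SVP in the gas phase, unless something else is named, and a barrier is counted from the complex of the two partners.

We start with the location of the saddle point, and the transition state comes at 42% of the stretch of the path in which the bonds change. Measured on the bonds themselves, judged by how far the bond changes have come, the transition state is early. For the pair of new bonds, the computed bond orders say that C8-C5 and N2-C7 are about equally far along at the transition state.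

Now the height. The path's own summit stands as a barrier in electronic energy above the complex of the two partners at B3LYP-D3(BJ)/def2-SVP in the gas phase that comes to 12.0 kcal/mol. On the same geometries, the second level has a barrier in electronic energy above the complex of the two partners at ωB97M-V/def2-TZVP//B3LYP-D3(BJ)/def2-SVP in the gas phase that comes to 13.3 kcal/mol.

Next we walk on past the summit and look at the two contacts between the partners, carbon to carbon and nitrogen to carbon. What are their lengths and bond orders a short way beyond the top, and where is the energy? In the calculation, at 52% of the stretch of the path in which the bonds change the electronic energy at B3LYP-D3(BJ)/def2-SVP in the gas phase is 10.7 kcal/mol above the complex of the two partners, with C8-C5 at 2.11 Å (bond order 0.47), N2-C7 at 2.14 Å (0.46).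

The midpoint of each new bond can be located too. On the carbon side, C8-C5 is half changed at 53% of the stretch of the path in which the bonds change. On the nitrogen side, N2-C7 is half changed at 55% of that stretch.

Is there a resting place anywhere between the partners and the ring? As for the profile, the path runs in one stage.

That leaves the product end. What we look at there is again the same pair of contacts, now as ring bonds of the closing heterocycle, and the energy relative to our starting complex. Close to the end of the stretch, at 96% of the stretch of the path in which the bonds change the electronic energy at B3LYP-D3(BJ)/def2-SVP in the gas phase is 21.1 kcal/mol below the complex of the two partners, with C8-C5 at 1.63 Å (bond order 0.91), N2-C7 at 1.64 Å (0.90).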